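`C[C:9]1(C)[S:4][CH:6]=[CH:1][CH:5]=[C:8]1Cl`

C9 is the saturated ring carbon: it carries two methyl groups and is bonded to S4. Its other ring neighbour is C8, which carries the chlorine. On the far side of sulfur sits C6, a ring CH joined to C1 by a double bond, and C5 is joined to C8 by the other double bond. The ring has six atoms.

The step as drawn: `C[C:9]1(C)[S:4][CH:6]=[CH:1][CH:5]=[C:8]1Cl>>C[C:9](C)=[C:8](Cl)/[CH:5]=[CH:1]\[CH:6]=[S:4]`.

As drawn, from left to right, this step is a six-electron ring opening of a 2H-thiopyran, in which the bond from sulfur to the saturated ring carbon breaks, to an open-chain thiocarbonyl compound with a cis middle double bond.

Reading the two drawings against each other, S4-C9 breaks. S4-C6, C9-C8 and C5-C1 each rise to a double bond, while C8-C5 and C1-C6 each drop to a single bond.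

What should this cost? The forecaster reasoned that the open form would be disfavoured. It argued that swapping a carbon-sulfur single bond for a carbon-sulfur double bond would be a poor trade because the pi bond to sulfur would be weak. It mistakenly held that the ring would also lose cyclic conjugation running through the sulfur lone pair; the lone pair is conjugated with the diene, but the saturated C9 keeps that conjugation from being cyclic. The forecaster judged that the tetrasubstituted alkene and the longer conjugated chain would recover some energy. The net result should be an open form lying above the ring. For the barrier, the forecaster argued that the weak carbon-sulfur bond and partial conjugation would keep the transition state accessible. It reasoned that the uphill reaction would push the transition state late and place it above the product.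

Unless the sentence names something else, read every energy as electronic energy at ωB97M-V/def2-TZVP on geometries from B3LYP-D3(BJ)/def2-SVP in the gas phase and every barrier as measured from the reactant at its lowest located minimum.

The calculation finds a barrier of 32.4 kcal/mol at ωB97M-V/def2-TZVP//B3LYP-D3(BJ)/def2-SVP in the gas phase, in electronic energy, above the reactant at its lowest located minimum. The blind forecast of 31.0 kcal/mol for the barrier in electronic energy above the reactant at its lowest located minimum at ωB97M-V/def2-TZVP//B3LYP-D3(BJ)/def2-SVP in the gas phase turned out 1.4 kcal/mol too low, which counts as a hit.

Now the same saddle point in other kinds of energy. With zero-point energy included, the step has a barrier of 31.0 kcal/mol at ωB97M-V/def2-TZVP//B3LYP-D3(BJ)/def2-SVP in the gas phase, in electronic energy with zero-point energy, above the reactant at its lowest located minimum. Enthalpy comes in as a barrier of 31.1 kcal/mol at ωB97M-V/def2-TZVP//B3LYP-D3(BJ)/def2-SVP in the gas phase, in enthalpy, above the reactant at its lowest located minimum. Free energy then gives a barrier of 30.8 kcal/mol at ωB97M-V/def2-TZVP//B3LYP-D3(BJ)/def2-SVP in the gas phase, in free energy (harmonic, 1 atm), above the reactant at its lowest located minimum. Switching the standard state gives a barrier of 30.8 kcal/mol at ωB97M-V/def2-TZVP//B3LYP-D3(BJ)/def2-SVP in the gas phase, in free energy (harmonic, 1 M), above the reactant at its lowest located minimum.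

The treatment of low modes after Grimme gives each vibration an entropy between that of a harmonic oscillator and that of a free rotor, closer to the rotor the softer the vibration, while zero-point energy and enthalpy stay harmonic. That treatment gives a barrier of 30.7 kcal/mol at ωB97M-V/def2-TZVP//B3LYP-D3(BJ)/def2-SVP in the gas phase, in free energy (low modes after Grimme, 1 atm), above the reactant at its lowest located minimum. The molar standard state gives a barrier of 30.7 kcal/mol at ωB97M-V/def2-TZVP//B3LYP-D3(BJ)/def2-SVP in the gas phase, in free energy (low modes after Grimme, 1 M), above the reactant at its lowest located minimum.

Now where the step leads. The path ends with a 24.9 kcal/mol reaction energy at ωB97M-V/def2-TZVP//B3LYP-D3(BJ)/def2-SVP in the gas phase, in electronic energy, between the minima at the two ends of the path. The geometry method has a 19.4 kcal/mol reaction energy at B3LYP-D3(BJ)/def2-SVP in the gas phase, in electronic energy, between the minima at the two ends of the path. A third figure is a 20.1 kcal/mol reaction energy at ωB97M-V/def2-TZVP//B3LYP-D3(BJ)/def2-SVP in the gas phase, in electronic energy, between the reactant and the product, each at its lowest located minimum. The blind forecast of 13.0 kcal/mol for the reaction energy in electronic energy between the reactant and the product, each at its lowest located minimum at ωB97M-V/def2-TZVP//B3LYP-D3(BJ)/def2-SVP in the gas phase turned out 7.1 kcal/mol too low.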